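`COC(=O)C[C:2](=[S:8])[O:3][c:9]1ccccc1`

A phenyl ring joined through C9 to O3, and a methylene group on C2 that carries a methyl ester, stand around the reacting atoms in `COC(=O)C[C:2](=[S:8])[O:3][c:9]1ccccc1>>COC(=O)C[C:2]([S:8][c:9]1ccccc1)=[O:3]`. The step drawn here, read from left to right, is a 1,3 shift of an aryl group from oxygen to sulfur in O-aryl thiono compounds. The left side is a thiono ester: C2 holds a double bond to S8, and S8 is a terminal atom with C2 as its one partner. Here O3 is the bridge, with single bonds to C2 and to the ring. The right side is a thioester built from the same atoms in a new connection: O3 is now the terminal atom on C2, and S8 is the bridge between C2 and C9. One bond is new on the product side, C9-S8, and one is gone, C9-O3. C9 passes from O3 to S8 and carries the phenyl ring with it. In the drawn structures O3-C2 rises to a double bond and C2-S8 drops to a single bond. C9 is a ring carbon that bears no hydrogen, and the heteroatom on C9 is the ring's one substituent on either side. On the left the methylene group lies between the thiocarbonyl carbon C2 and the carbonyl carbon of the methyl ester. On the right it lies between two carbonyl carbons, C2 of the thioester and that of the methyl ester. Reaction energies are differences between the reactant and the product, each at its lowest located minimum; electronic energies in the gas phase are used throughout; the geometries come from B3LYP-D3(BJ)/def2-SVP and stay the same at both levels. From M06-2X/def2-TZVP to ωB97M-V/def2-TZVP this step's reaction energy goes from -10.2 kcal/mol to -11.2 kcal/mol: a shift of -1.0 kcal/mol. Within the class, over 253 counted steps, the median shift is -1.2 kcal/mol and eight of ten fall between -1.5 kcal/mol and -1.1 kcal/mol; this step is among those counted and lies over that span. For a further step in this class, take 1.2 kcal/mol off the value at M06-2X/def2-TZVP, and the result estimates that step's reaction energy at ωB97M-V/def2-TZVP, with a margin of 0.3 kcal/mol, as far as that span reaches from the median; that margin is on the change of level alone. This step by the rule: -10.2 kcal/mol less 1.2 kcal/mol comes to -11.4 kcal/mol, where ωB97M-V/def2-TZVP gives -11.2 kcal/mol; the difference, 0.2 kcal/mol, is inside the margin; the rule aside, 1.0 kcal/mol separates the value at M06-2X/def2-TZVP from the value at ωB97M-V/def2-TZVP; since the margin is the span's longer side, a step beyond the end nearer the median can still lie inside it.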